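I start at the reactant end of the path, with the molecule exactly as drawn. Here is the whole step: `C[C:5]1=[C:7](c2ccoc2)[CH2:6][C:8](=O)[O:9][CH2:2]1>>C[C:5]([C:7](c1ccoc1)=[CH2:6])=[CH2:2].O=[C:8]=[O:9]`

As drawn, from left to right, this step is a retro-hetero-Diels-Alder loss of carbon dioxide from a 3,6-dihydro-2-pyranone to a diene.

Now I walk round the ring. Six atoms: C5, C7, C6, C8, O9, C2, and back to C5. C5 carries a methyl group. C7 carries the furan ring. These two carbons share the ring's one carbon-carbon double bond. C6 is a methylene group between C7 and C8. C8 is the carbonyl carbon of the ester group, and O9 is the ester oxygen inside the ring. C2 is a second methylene group, joining O9 to C5.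

Next, the bookkeeping. On the right of the arrow I find the diene `[CH2:2]=[C:5](C)[C:7](=[CH2:6])c1ccoc1` and carbon dioxide, `O=[C:8]=[O:9]`. C8 leaves with both its oxygens. Two ring bonds must break for that: C6-C8 and C2-O9. Both are ring bonds, so the ring is gone once they have broken. C6-C7 rises to a double bond. C5-C2 rises to a double bond. C7-C5 drops to a single bond. O9-C8 rises to a double bond. That makes six bonds that change. The furan ring and the methyl group stay where they are, on C7 and C5.

That much I can read from the drawing. The rest I put as questions. How high is the barrier? Where along the path does the transition state lie? And the two bonds that break, C6-C8 and C2-O9: do they go together, or one after the other?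

Two conventions come now. What follows is electronic energy at B3LYP-D3(BJ)/def2-SVP in the gas phase wherever nothing else is named, with each barrier counted from the minimum at the reactant end of the path. By bond order is meant the Wiberg bond order in the IAO basis.

I keep my eyes on the two ring bonds to the ester group: one from C8 to C6, one from O9 to C2. In the calculation, 3% into the stretch of the path in which the bonds change, the electronic energy at B3LYP-D3(BJ)/def2-SVP in the gas phase stands at 13.7 kcal/mol above the minimum at the reactant end of the path; C6-C8 is 1.52 Å long (bond order 0.94), C2-O9 is 1.62 Å long (0.83).

Now I look for the top of the climb. On the path, the transition state lies at 51% of the stretch of the path in which the bonds change. Judged by how far the bond changes have come, the transition state is central. I check the same two ring bonds at that saddle point. At the saddle point, 51% into the stretch of the path in which the bonds change, the electronic energy at B3LYP-D3(BJ)/def2-SVP in the gas phase stands at 37.0 kcal/mol above the minimum at the reactant end of the path; C6-C8 is 1.70 Å long (bond order 0.69), C2-O9 is 2.26 Å long (0.25).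

I commit to a height next. The climb comes out as a barrier of 37.0 kcal/mol in electronic energy above the minimum at the reactant end of the path at B3LYP-D3(BJ)/def2-SVP in the gas phase. Beside it stands a barrier of 43.0 kcal/mol in electronic energy above the minimum at the reactant end of the path at ωB97M-V/def2-TZVP//B3LYP-D3(BJ)/def2-SVP in the gas phase.

That leaves the question of sequence. I compare the two breaking bonds across the whole stretch. Along the path C2-O9 changes before C6-C8. C2-O9 is half changed at 36% of the stretch of the path in which the bonds change. C6-C8 is half changed at 65% of that stretch. How many stages does that make? The path has a single stage.

One more place to look at: the far edge of the stretch. What is left there between C6 and C8, and between C2 and O9? Along the computed path, 100% into the stretch of the path in which the bonds change, the electronic energy at B3LYP-D3(BJ)/def2-SVP in the gas phase stands at 17.0 kcal/mol above the minimum at the reactant end of the path; C6-C8 is 2.36 Å long (bond order 0.08), C2-O9 is 2.61 Å long (0.02). At 100% of that stretch the path is not yet at its end: the energy there lies 17.0 kcal/mol above the minimum at the product end of the path. The whole path has a 0.0 kcal/mol reaction energy in electronic energy between the minima at the two ends of the path at B3LYP-D3(BJ)/def2-SVP in the gas phase.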